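`CC(C)[C:5]([C:2](C)=[O:6])=[C:10]=[O:4].C[CH:3]=[O:9]`

On the structures as drawn, C5 of `CC(C)[C:5]([C:2](C)=[O:6])=[C:10]=[O:4]` carries an isopropyl group and an acetyl group, whose carbonyl carbon C2 bears a methyl group and a double bond to O6; C5 is doubly bonded to C10, and C10 to O4. The partner `C[CH:3]=[O:9]` is acetaldehyde, with a hydrogen and a methyl group on its carbonyl carbon C3, which is doubly bonded to O9. The product is `CC(C)[C:5]1=[C:2](C)[O:6][C@H:3](C)[O:9][C:10]1=[O:4]`. The step drawn here, read from left to right, is a [4+2] cycloaddition of an alpha-oxoketene with a carbonyl compound to a 1,3-dioxin-4-one. The product is one molecule with a six-membered ring of four carbons and two oxygens. Two bonds are new: O6-C3 joins the acetyl oxygen to the aldehyde carbon, and C10-O9 joins the ketene carbon to the aldehyde oxygen. No connection between two atoms is gone from the drawing. C3-O9 drops to a single bond, O6-C2 drops to a single bond, and C5-C10 drops to a single bond, while C2-C5 rises to a double bond. C3 is now bonded to four different partners, namely hydrogen, a methyl carbon, O6 and O9, and the product is drawn as one stereoisomer at this centre. C10, bonded to C5, O4 and O9, is the carbonyl carbon of an ester group within the ring. One set of geometries, optimised at B3LYP-D3(BJ)/def2-SVP, serves both levels; a reaction energy is the difference between the separate, relaxed molecules of the two sides; all energies are electronic energies in the gas phase. From B3LYP/def2-SVP to B3LYP-D3(BJ)/def2-SVP this step's reaction energy goes from -28.1 kcal/mol to -33.4 kcal/mol; the shift is -5.3 kcal/mol. In this class, with 473 steps counted, the shift has a median of -6.1 kcal/mol, eight of ten from -7.6 kcal/mol to -4.3 kcal/mol; among those counted, this step lies inside that span. For a further step of this class, take 6.1 kcal/mol off the value at B3LYP/def2-SVP, and the result estimates that step's reaction energy at B3LYP-D3(BJ)/def2-SVP, with a margin of 1.8 kcal/mol, that span's farthest reach from its median; that margin is on the change of level alone. Applied to this step, the rule turns -28.1 kcal/mol into -34.2 kcal/mol (less 6.1 kcal/mol); at B3LYP-D3(BJ)/def2-SVP the calculation gives -33.4 kcal/mol; the two values lie 0.8 kcal/mol apart, inside the margin.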